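Where does the migrating hydrogen stand, between its old carbon and its new one, at the top of the barrier? Here is the step as drawn: `C[C:10]([CH3:2])=[C:7](C)[N-:1][N+:3]#[C:8]c1cc(F)cc(F)c1>>C[C:10](=[CH2:2])/[C:7](C)=[N:1]\[N:3]=[CH:8]\c1cc(F)cc(F)c1`. As drawn, from left to right, this step is a [1,6] shift of hydrogen from a methyl group, cis to the dipole on the far carbon of the vinyl group, to the nitrile carbon of an N-vinyl nitrile imine, giving an azine. This shift is one of two rival steps of this nitrile imine, and this calculation does not show it to beat the other, ring closure to a 4H-pyrazole.

Let us walk along the drawing. On the left, C8 bears the difluorophenyl ring and is triply bonded to N3, which carries a formal positive charge. N3 is joined to N1, which carries a formal negative charge. N1 is joined to C7, and C7 bears a methyl group and is double-bonded to C10. C10 bears a methyl group of its own and also C2, the methyl carbon that holds H2.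

One bond forms and one breaks: H2-C8 forms and H2-C2 breaks. The rest of the drawing rewrites itself. C2-C10 rises to a double bond, C10-C7 drops to a single bond, and C7-N1 rises to a double bond. N3-C8 is drawn triple on the left and double on the right, and both formal charges are gone.

So we have some questions for the saddle point. How long are the two bonds to H2 there? How far has each one come? What happens meanwhile in the bonds between C2 and C8? And what charge does H2 carry?

Our reference points are H2-C2 at 1.11 Å at the reactant end of the path and H2-C8 at 1.10 Å at the product end of the path. The optimised saddle point has lengths of 1.41 Å for H2-C8 and 1.32 Å for H2-C2 at the transition state, with a single imaginary frequency of 1242i cm-1. In that motion, of the stretching of the two forming and breaking bonds in the imaginary mode, H2-C8 makes up 52%.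

To follow the bonds, we need a scale: by bond order is meant the Wiberg bond order in the IAO basis, by charge the IAO charge, at B3LYP-D3(BJ)/def2-SVP. For the two bonds to H2, the saddle point has an H2-C8 bond order of 0.40 at the transition state and an H2-C2 bond order of 0.52. As for progress, H2-C8 stands at 43% of its change in bond order, and H2-C2 stands at 45% of its change in bond order. Put as a comparison, at the transition state, H2-C2 and H2-C8 are about equally far along.

Now the bonds in between. Here we find a C2-C10 bond order of 1.26 at the transition state, a C10-C7 bond order of 1.46 and a C7-N1 bond order of 1.29. At the nitrile carbon, the saddle point has an N3-C8 bond order of 1.90.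

Next, the hydrogen itself. We place H2 with a charge of 0.12 e at the reactant end of the path beside H2 with a charge of 0.12 e at the transition state.

Where between reactant and product does this saddle point lie? This is a central transition state, and the path has a single stage.

That leaves the energies. The level is ωB97M-V/def2-TZVP//B3LYP-D3(BJ)/def2-SVP in the gas phase, the energies are given in free energy (harmonic, 1 atm) and a barrier is counted from the minimum at the reactant end of the path, unless something else is named. How high is the climb? The calculation gives a 20.8 kcal/mol barrier above the minimum at the reactant end of the path, in free energy (harmonic, 1 atm) at ωB97M-V/def2-TZVP//B3LYP-D3(BJ)/def2-SVP in the gas phase. And where does the step end? It ends with a reaction energy of -31.1 kcal/mol between the minima at the two ends of the path, in free energy (harmonic, 1 atm) at ωB97M-V/def2-TZVP//B3LYP-D3(BJ)/def2-SVP in the gas phase.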